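The forecaster thought at once of a ring closure in which the two ends of a chain of four carbons join. The open reactant is `C[C:8](=[CH:4]/N)/[C:1](C)=[CH:2]/N`, the closed product `C[C:8]1=[C:1](C)[CH:2](N)[CH:4]1N`. As drawn, C2 and C4 each bear an amino group, while C1 and C8 each bear a methyl group. The bond C2-C4 forms, and nothing is cut. C8-C4 drops to a single bond, C1-C2 drops to a single bond, and C8-C1 rises to a double bond. The reacting atoms make a ring of four.

How high would the climb be? The forecaster reasoned that the amino groups conjugate with the open chain and so steady the reactant more than the product. It reasoned that the four-membered ring would add to the cost of the product. The forecaster argued that the two methyl groups should press on each other in the arrangement needed for closure, which should raise the reactant somewhat. It thought that the lone pairs on nitrogen would ease the twisting of the two ends. The barrier was expected to be somewhat below that of the unsubstituted chain.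

Where on the path would the saddle point lie? The forecaster assumed an endothermic closure and concluded that the transition state should look more like the ring than like the open chain. The new bond was expected to be fairly short there already.

Now the calculation, beginning with geometry. The path has a single stage, and the saddle point has a single imaginary frequency of 462i cm-1. The calculation gives C2-C4 at 2.17 Å at the transition state, against C2-C4 at 1.59 Å at the product end of the path.

How far have the bonds changed at that point? A word on terms: by bond order is meant the Wiberg bond order in the IAO basis, by charge the IAO charge, at B3LYP-D3(BJ)/def2-SVP. The calculation gives a C2-C4 bond order of 0.47 at the transition state, and C2-C4 has covered 49% of the way to its product bond order. Around the ring it finds a C8-C4 bond order of 1.26, a C8-C1 bond order of 1.51 and a C1-C2 bond order of 1.25. The charges on the joining carbons are -0.06 e on C4 and -0.04 e on C2.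

What does the closure cost? On the convention: barriers are counted from the minimum at the reactant end of the path; unless something else is named they are given in electronic energy, in the gas phase, at ωB97M-V/def2-TZVP//B3LYP-D3(BJ)/def2-SVP. According to the calculation, the same saddle point gives a barrier in electronic energy above the minimum at the reactant end of the path in the gas phase of 40.5 kcal/mol at B3LYP-D3(BJ)/def2-SVP, 42.8 kcal/mol at M06-2X/def2-TZVP and 41.9 kcal/mol at ωB97M-V/def2-TZVP. For the step as a whole the calculation gives a reaction energy of 8.1 kcal/mol in electronic energy between the minima at the two ends of the path at ωB97M-V/def2-TZVP//B3LYP-D3(BJ)/def2-SVP in the gas phase.

The verdicts come item by item. On the height of the climb: the blind forecast of 39.0 kcal/mol for the barrier in electronic energy above the minimum at the reactant end of the path at ωB97M-V/def2-TZVP//B3LYP-D3(BJ)/def2-SVP in the gas phase came out 2.9 kcal/mol too low. On the length of the new bond: the blind forecast of 2.15 Å for C2-C4 at the transition state came out 0.02 Å too short, which counts as a hit. On the place of the saddle point along the path: the blind forecast that the transition state would be late does not hold: the transition state is central.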